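`CN1[CH2:9][C:8](c2ccc([N+](=O)[O-])cc2)=[C:6](C)[CH2:5]1>>Cn1[cH:9][c:8](-c2ccc([N+](=O)[O-])cc2)[c:6](C)[cH:5]1.[H][H]`

`CN1[CH2:9][C:8]([Si](C)(C)C)=[C:6](C)[CH2:5]1>>Cn1[cH:9][c:8]([Si](C)(C)C)[c:6](C)[cH:5]1.[H][H]`

The two reactions shown share their class: either one, taken from left to right as drawn, is a loss of dihydrogen from a five-membered ring (a 1,4-elimination across the ring).

In the 4-nitrophenyl member and the trimethylsilyl member alike, the left-hand side is one molecule with a five-membered ring, made up of a nitrogen atom and the carbons C5, C6, C8 and C9. The nitrogen carries a methyl group and is bonded to C5 and C9, C6 carries a methyl group, and a double bond joins C6 and C8. H5 stands on C5 and H9 on C9. The right-hand side of each reaction holds two molecules: the ring compound without H9 and H5, and dihydrogen. The same bonds change in both members. The H9-H5 bond is new, and it is the bond of the dihydrogen molecule. H9-C9 and C5-H5 are gone. With the ring on the right-hand side drawn with localised bonds, C9-C8 rises to a double bond, C6-C5 rises to a double bond, and C8-C6 drops to a single bond. The one group that is changed stands on C8: a 4-nitrophenyl group in the 4-nitrophenyl member, a trimethylsilyl group in the trimethylsilyl member. On both sides of each reaction this group sits directly on C8, an atom whose ring bonds change. C8 is bonded to C9, the carbon that bears H9 on the left-hand side, and C6 lies between C8 and C5, the carbon that bears H5.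

One definition serves both members: right-hand side less left-hand side, taken between the separate, relaxed molecules of the two sides; lower means more negative or less positive, and a lower member is named only where the two differ by more than 1.0 kcal/mol; what is compared throughout is the electronic reaction energy at B3LYP-D3(BJ)/def2-SVP; structures are not part of the comparison: reactants and products are the gas-phase ones in both media. The 4-nitrophenyl member's reaction energy in the gas phase amounts to 5.0 kcal/mol, the trimethylsilyl member's to 3.9 kcal/mol: the trimethylsilyl member is lower in reaction energy by 1.1 kcal/mol. For the reaction energy in a conductor-like polarizable continuum model of acetonitrile the calculation returns 3.1 kcal/mol for the 4-nitrophenyl member and 2.3 kcal/mol for the trimethylsilyl member: too close to call, the difference being 0.8 kcal/mol. Run the trimethylsilyl member's reaction forwards and the 4-nitrophenyl member's backwards, on paper: the energy of that exchange is the trimethylsilyl member's reaction energy less the 4-nitrophenyl member's. On going from the gas phase to the conductor-like model of acetonitrile the reaction energy of the 4-nitrophenyl member shifts by -1.9 kcal/mol, the one of the trimethylsilyl member by -1.6 kcal/mol; that takes the difference from -1.1 kcal/mol to -0.8 kcal/mol: a change of 0.3 kcal/mol. For 213 pairs from 178 reactions of the class, 0.1 kcal/mol is the median size of a difference's change, 1.1 kcal/mol that of a reaction energy's shift; in eight pairs out of ten the change is 0.3 kcal/mol or less; a lower member is named in the gas phase in 88 pairs; in the conductor-like model of acetonitrile that member stays lower in 82, gives way in none, and the call is too close in 6; this pair was itself counted. For one more pair from the class, carry the difference in the gas phase over unchanged; eight times out of ten the difference in the conductor-like model of acetonitrile lies within 0.3 kcal/mol of that; the lower member stays the lower in 82 of 88 pairs that can be ranked; single reaction energies are shifted at least twice as much, 1.1 kcal/mol against 0.1 kcal/mol in the median; the 0.3 kcal/mol reflects how the differences scatter, not how accurate the continuum model is. Carried over unchanged, this pair's difference would be off by 0.3 kcal/mol, within the 0.3 kcal/mol allowed; the ranking that can be given in the gas phase, with the trimethylsilyl member lower, is too close to call in the conductor-like model of acetonitrile.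

How often such an estimate holds was counted on some computed cases of the class; for further cases it may hold less often.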